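How far along its path does the saddle point of this step lie, and where does that put it among the other steps of its class?

Begin with the bonds to be made and broken, which can be read from the drawing `COCC(C)(C)[CH:5]=[O+:1][BH-:6](C)C>>COCC(C)(C)[CH2:5][O:1][B:6](C)C`: H6-C5 forms and B6-H6 breaks.

The step drawn here, read from left to right, is a hydride shift from boron to carbon in the Lewis adduct of a borane and a carbonyl compound.

Now take the left-hand structure atom by atom. C5 is the carbonyl carbon. It carries a hydrogen of its own, which bears no label and stays where it is, a double bond to O1, and a single bond to a neighbouring carbon. That neighbour has no hydrogen on it and is bonded to four carbons: C5, two methyl carbons and the methylene carbon of a methoxymethyl group. The ether oxygen of that group stands three bonds away from C5.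

O1 carries a formal positive charge and is joined to C5 and to B6. B6 carries a formal negative charge and has four substituents: O1, H6 and two methyl groups. So H6 starts on boron, and O1 links B6 to C5, the atom that receives H6. The two formal charges sit on neighbouring atoms and cancel, and the structure as a whole has no net charge.

Then read the right-hand structure the same way. C5 now carries two hydrogens, the former H6 and the one it already had, and it is still bonded to the same neighbouring carbon. C5-O1 drops to a single bond. O1 now has two single bonds, to C5 and to B6, and no formal charge. B6 has three substituents, O1 and the two methyl groups, and no formal charge either. B6-O1 is drawn as a single bond on both sides of the arrow.

The two methyl groups on boron, the two methyl groups on the neighbouring carbon and the methoxymethyl group look the same on both sides. One molecule goes in and one comes out, with the same atoms, and every drawn change lies among H6, B6, O1 and C5.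

Counted from the minimum at the reactant end of the path, the energies are electronic, at B3LYP-D3(BJ)/def2-SVP in the gas phase; how far a bond has come is measured by the share made of its change in Wiberg bond order from end to end of the path.

13.4 kcal/mol is the barrier, -47.3 kcal/mol the reaction energy.

The saddle point has H6-C5 at 1.96 Å (bond order 0.10) and B6-H6 at 1.26 Å (bond order 0.80).

On the mean the two forming and breaking bonds have come 13% of their way at the saddle point; the 238 steps of its class computed alike show a median of 9%, eight of ten between 5% and 13%: this step lies at the upper edge of that span, within a point of its end.

Cut in two at their median reaction energy, -37.7 kcal/mol, these steps part so: the more downhill half has its saddle points at a median of 11%, the other half at 8%: 3 points apart, the more downhill half the further along, but step by step the tie is weak (a correlation of -0.25 between reaction energy and progress; short of -0.50): in this class the two halves do not part clearly; this step is of the more downhill half.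

Three classes, computed alike and ordered by their median reaction energies, each with that median and, behind it, the median of how far the bonds have come at its saddle points: this step's own class, 238 steps: -37.7 kcal/mol, 9%; 35 steps of the kind a haloboration of an alkyne, boron and the halogen adding to one side over four centres: -12.2 kcal/mol, 41%; 106 steps of the kind a cheletropic loss of sulfur dioxide from a 2,7-dihydrothiepine 1,1-dioxide to a hexa-1,3,5-triene whose middle double bond is cis along the chain: +12.3 kcal/mol, 64%.

Within 4 points of the median of this step's class: there lie eight of ten or more of its steps, and so much a next step of the class has to allow for. At the more reliable ωB97M-V/def2-TZVP the median reaction energy for the cheletropic loss of sulfur dioxide from a 2,7-dihydrothiepine 1,1-dioxide to a hexa-1,3,5-triene whose middle double bond is cis along the chain would be about +22 kcal/mol in place of +12.3 kcal/mol.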